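Which groups sit on the reacting atoms of `C[N:4]1[C:8](=O)[CH2:1][C@H:7]1c1cccc(F)c1>>C[N:4]=[C:8]=O.Fc1cccc([CH:7]=[CH2:1])c1`? N4 carries a methyl group and C8 a carbonyl oxygen. C7 carries one hydrogen and a phenyl ring with a fluorine meta to the point of attachment, and C1 is a methylene carbon with two hydrogens.

The step drawn here, read from left to right, is a [2+2] cycloreversion of a beta-lactam to an alkene and an isocyanate.

What is the reactant? It is a single neutral molecule, the beta-lactam, and its ring holds four atoms: three carbons and one nitrogen. Round that ring, N4 is bonded to C8, C8 to C1, C1 to C7, and C7 back to N4. The carbonyl group is part of the ring. N4 and C7 are neighbours, so the methyl group and the fluorophenyl ring stand on adjacent ring atoms. C7 is the one stereocentre, with hydrogen, the fluorophenyl ring, N4 and C1 as its four different substituents.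

Which bonds change? Two bonds break, C1-C8 and C7-N4, and they stand opposite each other in the ring. The other two ring bonds stay and change order: C1-C7 rises to a double bond, and N4-C8 rises to a double bond. No hydrogen changes its atom between the two sides as drawn, and no new bond joins atoms that were apart in the reactant.

What is new on the right? The isocyanate has N4 with its methyl group and a double bond to C8, and C8 bears two double bonds, one to N4 and one to its oxygen. The alkene has its double bond between C1 and C7, with C7 bearing the hydrogen and the fluorophenyl ring, and C1 standing as a methylene end.

B3LYP-D3(BJ)/def2-SVP for energies, geometries and harmonic frequencies alike, an ideal gas at 298.15 K and 1 atm; in this class one molecule passes through the saddle point, and barriers count from the reactant at its lowest located minimum. From electronic to Gibbs free energy a barrier adds three changes: zero-point energy, thermal enthalpy, and entropy times minus the temperature. In electronic energy 49.3 kcal/mol, in free energy 47.0 kcal/mol: this reaction's correction comes to -2.3 kcal/mol. 43 reactions of the class are counted: their median correction is -3.8 kcal/mol, and four of five run from -4.8 kcal/mol to -2.3 kcal/mol; here it lies at the upper end of that range. A margin of 1.5 kcal/mol around the electronic barrier less 3.8 kcal/mol took in at least four in five of these reactions: keep it for a further reaction. 49.3 kcal/mol less 3.8 kcal/mol leaves 45.5 kcal/mol; computed: 47.0 kcal/mol; the gap, 1.5 kcal/mol, lies inside the margin.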